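`CC(=O)[C@@H:9]([C:8](C)=[O:3])[SiH:7](C)C`

Which bonds have to be made and broken here, among Si7, O3 and C9? You can read the answer off the step as drawn: `CC(=O)[C@@H:9]([C:8](C)=[O:3])[SiH:7](C)C>>CC(=O)/[CH:9]=[C:8](\C)[O:3][SiH:7](C)C`. The step drawn here, read from left to right, is a 1,3-shift of a silyl group from carbon to oxygen.

Start on the left: what is the reactant? It is a diketone. C9 is the carbon between the two carbonyl groups, and it carries one hydrogen and a dimethylsilyl group, bound through Si7. One of those carbonyl groups is built on C8, with O3 as its oxygen and a methyl group as its third substituent; the other is an acetyl group. Beside C9, you find one hydrogen and two methyl groups on Si7.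

And on the right? There you have a silyl enol ether. Si7 passes from C9 to O3: Si7-O3 is the new bond, and Si7-C9 is lost. What does that do to the carbon skeleton? C9-C8 rises to a double bond, and C8-O3 drops to a single bond. C9 now carries its hydrogen and the acetyl group on that double bond, C8 carries its methyl group, and O3 links C8 to Si7.

A reaction energy is the difference between the reactant and the product, each at its lowest located minimum; the geometries come from B3LYP-D3(BJ)/def2-SVP and stay the same at both levels; the comparison is of electronic energies in the gas phase. This step's reaction energy reads -15.5 kcal/mol at M06-2X/def2-TZVP and -13.2 kcal/mol at ωB97M-V/def2-TZVP; the shift is +2.3 kcal/mol. For this class (203 counted steps), the shift has its median at +2.9 kcal/mol; +2.5 kcal/mol to +3.4 kcal/mol holds eight of ten; this step is among those counted and lies under that span. Given a further step of the class, the class's rule gives that step's reaction energy at ωB97M-V/def2-TZVP as the one at M06-2X/def2-TZVP plus 2.9 kcal/mol, allowing 0.5 kcal/mol (how far that span reaches from its median); what the margin covers is the shift's spread among the counted steps, not the error of either level. Applied to this step, the rule turns -15.5 kcal/mol into -12.6 kcal/mol (plus 2.9 kcal/mol); the calculation at ωB97M-V/def2-TZVP has -13.2 kcal/mol; the difference, 0.6 kcal/mol, is outside the margin.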